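In `C/[N:7]=[C:1](N)/[C:4](C)=[CH:5]\O>>C[N:7]1[C:1](N)=[C:4](C)[CH:5]1O`, C5-N7 has to be made, while C4-C5, C1-C4 and C1-N7 have to change their order. By its class are meant the steps of two public data sets, computed anew, that share its pattern of bonds formed, broken and changed in order between the same elements. Read as a synthetic chemist reads a drawing, the reactant is an open chain of four heavy atoms, N7, C1, C4 and C5, in that sequence. One double bond joins N7 to C1, a second joins C4 to C5, and a single bond links C1 to C4 between them. Each chain atom carries its own substituent. N7 bears a methyl group. C1 bears an amino group, which puts two nitrogens on that carbon. C4 bears a second methyl group. C5 bears a hydroxyl group and a hydrogen, and it is the one chain atom with a hydrogen on it. The molecule is neutral, with no formal charge anywhere as drawn, and the step takes one molecule to one isomer: nothing is added and nothing leaves. The amino group, the hydroxyl group and both methyl groups stay on the same atoms, and every hydrogen stays in place as well. The bond changes all lie along the chain and between its two ends. C5-N7 forms, and it joins those two ends. C4-C5 drops to a single bond. C1-C4 rises to a double bond. C1-N7 drops to a single bond. At the saddle point the reacting atoms form a ring of four atoms. What is new in the product `C[C:4]1=[C:1](N)[N:7](C)[CH:5]1O` is a four-membered ring of three carbons and one nitrogen, with its one double bond now between C1 and C4, C5 a saturated ring carbon holding the hydroxyl group, and N7 a ring nitrogen holding its methyl group through single bonds alone. Barriers from the minimum at the reactant end of the path, in electronic energy, in the gas phase, on geometries optimised at B3LYP-D3(BJ)/def2-SVP. -2.1 kcal/mol: by so much this step's barrier moves from M06-2X/def2-TZVP, 46.1 kcal/mol, to ωB97M-V/def2-TZVP, 44.0 kcal/mol. Among the 261 steps of its class computed alike the median move is -1.6 kcal/mol; between -2.2 kcal/mol and -1.2 kcal/mol lie eight of ten: this step lies inside that span. In eight of ten or more of these steps the class's median, added to the barrier at M06-2X/def2-TZVP, gave the barrier at ωB97M-V/def2-TZVP to within 0.6 kcal/mol: on a next step of the class computed alike allow for that much. For this step the sum is 44.5 kcal/mol and the barrier at ωB97M-V/def2-TZVP 44.0 kcal/mol: 0.5 kcal/mol apart, within the allowance; without the median added the miss is 2.1 kcal/mol; this step is itself among the 261 steps counted.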